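To the forecaster, the structures showed a shift of the hydroxymethyl carbon from one terminal nitrogen of a three-nitrogen chain to the other. The reactant `C/[N:4]=[N:2]/[N:1](N)[CH2:6]O` carries the hydroxymethyl group on N1, next to an amino group, and a methyl group on N4. The product `C[N:4](/[N:2]=[N:1]\N)[CH2:6]O` carries the hydroxymethyl group on N4, next to the methyl group. Between the two pictures C6-N1 breaks and C6-N4 forms. N2 is bonded to both N1 and N4, so the reacting atoms C6, N1, N2 and N4 make a ring of four atoms at the saddle point.

The forecaster reasoned that a saturated carbon held by two nitrogens at once in so small a ring would be costly. It thought that the electron count of the shift was an unfavourable one, so that the barrier should be high. The forecaster argued that the hydroxyl oxygen could feed lone-pair density into C6 as both bonds to nitrogen stretch. It reasoned that the amino and methyl groups would help the three nitrogens hold the complementary negative charge, which is probably mistaken, as both groups usually act as electron donors. The forecaster concluded that both carbon-nitrogen distances should lie beyond those of ordinary single bonds, and that this relief would take only part of the cost away. The forecaster judged the two sides to be closely matched, differing only in which nitrogen bears the hydroxymethyl group. It inferred that the transition state should be central, with the two distances expected to be equal.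

Geometry comes next. The saddle point of the calculation shows C6-N4 at 2.33 Å and C6-N1 at 2.26 Å at the transition state. For the electronic picture a convention is needed: charges are IAO charges and bond orders are Wiberg bond orders in the IAO basis, at B3LYP-D3(BJ)/def2-SVP on the data set's geometries. The calculation gives a C6-N4 bond order of 0.32 at the transition state and a C6-N1 bond order of 0.31. Within the nitrogen chain it gives an N1-N2 bond order of 1.44 and an N2-N4 bond order of 1.49. On how far each carbon-nitrogen bond has come: C6-N4 stands at 33% of its change in bond order, and C6-N1 stands at 68% of its change in bond order. As an average, the two forming and breaking bonds have made 50% of their change in bond order on average. The charges found by the calculation are C6 with a charge of 0.02 e, N1 with a charge of -0.15 e and N4 with a charge of -0.24 e.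

The remaining question is how high the saddle point lies. As a convention, what follows is electronic energy at B3LYP-D3/TZVP in the gas phase wherever nothing else is named, with each barrier counted from the reactant as the data set optimised it on its own. The energies are the RGD1 data set's own, at B3LYP-D3/TZVP; the set assigned the saddle point to this reaction with a trained classifier and reports no path followed from it at a DFT level; bond orders and charges are ours, at B3LYP-D3(BJ)/def2-SVP on the data set's geometries. The calculation gives a barrier of 57.0 kcal/mol in electronic energy at B3LYP-D3/TZVP in the gas phase (above the reactant as the data set optimised it on its own). For the balance of the two sides it gives a reaction energy of -5.5 kcal/mol in electronic energy at B3LYP-D3/TZVP in the gas phase (between the molecules of the two sides, each as the data set optimised it on its own). At this level the calculation puts the product further below the reactant than the guess of closely matched sides suggested. For the back reaction it gives a reverse barrier of 62.5 kcal/mol in electronic energy at B3LYP-D3/TZVP in the gas phase (above the product as the data set optimised it on its own).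

The verdicts are taken item by item. On the forming bond, the blind forecast of 2.20 Å for C6-N4 at the transition state came out 0.13 Å too short, which counts as a hit. On the breaking bond, the forecast of 2.20 Å for C6-N1 came out 0.06 Å too short, which counts as a hit. On the position of the saddle point, the blind forecast that the transition state would be central holds: the saddle point is central. On the height, the blind forecast of 45.0 kcal/mol for the barrier in electronic energy at B3LYP-D3/TZVP in the gas phase (above the reactant as the data set optimised it on its own) came out 12.0 kcal/mol too low.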